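`C[Si](C)(C)C[C:1]1=[CH:4][C@H:9](C)[N:6]=[N:5][CH2:7]1`

Which bonds have to be made and broken among C1, C4, C9, N6, N5 and C7 in `C[Si](C)(C)C[C:1]1=[CH:4][C@H:9](C)[N:6]=[N:5][CH2:7]1>>C[Si](C)(C)C[C:1](/[CH:4]=[CH:9]/C)=[CH2:7].[N:5]#[N:6]`? As drawn, from left to right, this step is a retro-Diels-Alder loss of dinitrogen from a 3,6-dihydropyridazine to a diene. What does the reactant look like? You have a six-membered ring, and going round it you meet C1, C4, C9, N6, N5 and C7, with C7 joined back to C1. Two double bonds stand in that ring: one between C1 and C4, one between N5 and N6. What stands on these atoms? C1 carries the trimethylsilylmethyl group. C4 has one hydrogen. C9 is a stereocentre with one hydrogen and a methyl group, and C7 is a methylene carbon with two hydrogens. The two nitrogens carry nothing beyond their ring bonds. Now the changes. C9-N6 and C7-N5 break, and the ring opens at both nitrogens. Nothing new joins two atoms that were apart. C4-C1 drops to a single bond. C9-C4 rises to a double bond, and so does C1-C7. N5-N6 becomes the triple bond of dinitrogen. What is new in the diene? C7 now ends the chain as a methylene double-bonded to C1, and C9, with its methyl group and one hydrogen, closes a trans double bond to C4. In this class one molecule passes through the saddle point; level, geometries and harmonic frequencies: B3LYP-D3(BJ)/def2-SVP; an ideal gas, 298.15 K, 1 atm; barriers count from the reactant at its lowest located minimum. Three terms lead from the electronic barrier to the free energy of activation: zero-point energy, thermal enthalpy, and minus the temperature times the entropy, each as a change. For this step the calculation gives 9.4 kcal/mol in electronic energy and 7.6 kcal/mol in free energy: its correction is -1.8 kcal/mol. One molecule keeps its translation and nearly all its rotation: the entropy term alone comes to -0.2 kcal/mol. Four in five of 337 counted steps of the class show a correction from -2.3 kcal/mol to -1.3 kcal/mol, median -1.9 kcal/mol; this step's correction lies inside that range. With only the electronic barrier of a further step in hand: take off 1.9 kcal/mol, keep 0.6 kcal/mol as margin; at least four of five counted steps lay inside. What the median correction gives here, 7.5 kcal/mol, misses the computed 7.6 kcal/mol by 0.1 kcal/mol: inside the margin.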